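Let us start with what stands on the board. The methyl member opens as `C/C=C(C)\N=C(\C)N` and closes to `CC1=NC(C)(N)C1C`; with labels the step is `C/[C:5](N)=[N:8]/[C:6](C)=[CH:2]\C>>C[C:5]1(N)[N:8]=[C:6](C)[CH:2]1C`. The hydrogen member opens as `C/[CH:2]=[CH:6]\[N:8]=[C:5](\C)N` and closes to `C[CH:2]1[CH:6]=[N:8][C:5]1(C)N`. In each chain C5 carries an amino group and a methyl group, and C2 carries a methyl group and a hydrogen. Between these two ends lie N8 and C6. The C5-C2 bond forms, and the reacting atoms make a ring of four. As drawn, C6-C2 drops to a single bond, C6-N8 rises to a double bond, and C5-N8 drops to a single bond.

The one change sits on C6. C6 takes no part in the new bond; it is the neighbour of C2 and of N8, an inner atom of the chain.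

What would one expect from the structures alone? The forecaster reasoned that a group on an inner position should stay clear of the region where the two chain ends meet. It thought that the added methyl group would press on the groups of C5 across the nitrogen in the open chain, and that this would make the open chain somewhat poorer in the methyl case. The forecaster argued that an alkyl group on C6 should also help the imine carbon that develops as the ring closes, with part of that help expected at the transition state already. The forecaster expected the effect to be a weak one, since it judged that the change would leave the bond-forming atoms untouched.

Now we need energies, and our convention is this: energies are given in electronic energy at ωB97M-V/def2-TZVP//B3LYP-D3(BJ)/def2-SVP in the gas phase, unless something else is named, and a barrier is counted from the minimum at the reactant end of the path. On the order of the two barriers, the blind forecast that the methyl member would have the lower barrier holds: the barrier in electronic energy above the minimum at the reactant end of the path at ωB97M-V/def2-TZVP//B3LYP-D3(BJ)/def2-SVP in the gas phase for the hydrogen member, 57.4 kcal/mol, is higher than that for the methyl member, 55.6 kcal/mol. The calculation gives the difference directly: the barrier in electronic energy above the minimum at the reactant end of the path at ωB97M-V/def2-TZVP//B3LYP-D3(BJ)/def2-SVP in the gas phase of the methyl member lies 1.8 kcal/mol below that of the hydrogen member. On its size, the blind forecast of 1.5 kcal/mol for the gap by which the methyl member would lie below the other, both barriers taken in electronic energy above the minimum at the reactant end of the path at ωB97M-V/def2-TZVP//B3LYP-D3(BJ)/def2-SVP in the gas phase, came out 0.3 kcal/mol too small, which counts as a hit.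

Next we look at the two transition states. A word on definitions: bond orders are Wiberg bond orders in the IAO basis and charges are IAO charges, at B3LYP-D3(BJ)/def2-SVP. The new bond and its two ends are what we ask about, and the calculation finds that the two members are about the same in the C5-C2 distance, the charge on C2 and the charge on C5, all at the transition state. As for the place along the path, the transition state is central in both members.

Where does each step end? According to the calculation, the reaction energy in electronic energy between the minima at the two ends of the path at ωB97M-V/def2-TZVP//B3LYP-D3(BJ)/def2-SVP in the gas phase for the hydrogen member, 17.3 kcal/mol, is higher than that for the methyl member, 13.7 kcal/mol.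

One more look, at the level of the geometries themselves. There the calculation gives a barrier of 54.7 kcal/mol in electronic energy above the minimum at the reactant end of the path at B3LYP-D3(BJ)/def2-SVP in the gas phase for the methyl member. Beside it stands a barrier of 56.9 kcal/mol in electronic energy above the minimum at the reactant end of the path at B3LYP-D3(BJ)/def2-SVP in the gas phase for the hydrogen member.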